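`C=[C:2](N)[N:7](C)[CH2:3][N:5](C)C`

The ring to watch is the ring of four reacting atoms at the saddle point, C2, N7, C3 and N5, in this step: `C=[C:2](N)[N:7](C)[CH2:3][N:5](C)C>>C[N:7]=[CH2:3].C=[C:2](N)[N:5](C)C`. What can you read off the structures? On the left, N7 carries a methyl group and is bonded to both C2 and C3. C3 is a methylene carbon, and it is also bonded to N5, which carries two methyl groups. On the right, N5 is bonded to C2, and N7 and C3 make up a separate small molecule, `[CH2:3]=[N:7]C`. The other product is `C=[C:2](N)[N:5](C)C`. Which bonds change, then? N5-C2 forms, N7-C2 breaks, C3-N5 breaks, and C3-N7 rises to a double bond.

The saddle point and the minima on both sides were optimised at B3LYP-D3(BJ)/def2-SVP. Each other level you meet here is a single point on those structures. What stays open? How high is the barrier at the level of the geometry, and what do the two single points give for this same saddle point? Unless something else is named, an energy here is an electronic energy at B3LYP-D3(BJ)/def2-SVP in the gas phase, and a barrier is counted from the minimum at the reactant end of the path.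

The calculation gives this step a barrier of 66.1 kcal/mol in electronic energy above the minimum at the reactant end of the path at B3LYP-D3(BJ)/def2-SVP in the gas phase. The first single point yields a barrier of 64.6 kcal/mol in electronic energy above the minimum at the reactant end of the path at M06-2X/def2-TZVP//B3LYP-D3(BJ)/def2-SVP in the gas phase. For the second single point you find a barrier of 63.3 kcal/mol in electronic energy above the minimum at the reactant end of the path at ωB97M-V/def2-TZVP//B3LYP-D3(BJ)/def2-SVP in the gas phase.

Now, what about the two ends of the path? Here the step has a reaction energy of 11.5 kcal/mol in electronic energy between the minima at the two ends of the path at B3LYP-D3(BJ)/def2-SVP in the gas phase. The first single point yields a reaction energy of 12.7 kcal/mol in electronic energy between the minima at the two ends of the path at M06-2X/def2-TZVP//B3LYP-D3(BJ)/def2-SVP in the gas phase. The second gives a reaction energy of 11.5 kcal/mol in electronic energy between the minima at the two ends of the path at ωB97M-V/def2-TZVP//B3LYP-D3(BJ)/def2-SVP in the gas phase.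

How large is each shift in the barrier, measured against the level of the geometry? Take the two single points in the same order as you did above. In electronic energy in the gas phase, the change from B3LYP-D3(BJ)/def2-SVP to M06-2X/def2-TZVP//B3LYP-D3(BJ)/def2-SVP lowers the barrier, counted from the minimum at the reactant end of the path, by 1.5 kcal/mol. Then comes the second single point: in electronic energy in the gas phase, the change from B3LYP-D3(BJ)/def2-SVP to ωB97M-V/def2-TZVP//B3LYP-D3(BJ)/def2-SVP lowers the barrier, counted from the minimum at the reactant end of the path, by 2.8 kcal/mol.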